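The ring of atoms in which the bonds change holds five members at the saddle point, and a chemist finds them by reading the reaction as drawn: `C1CC1[C:7](C1CC1)=[S+:1][O-:2].FC(F)(F)[C:9]#[C:6]C(F)(F)F>>FC(F)(F)[C:9]1=[C:6](C(F)(F)F)[O:2][S:1][C:7]1(C1CC1)C1CC1`. On the left stands a sulfur compound with a chain of three atoms, C7, S1 and O2. C7 carries two cyclopropyl groups and is double-bonded to S1. S1 is drawn with a plus charge, and O2, at the other end of the chain, with a minus charge. Beside it stands the alkyne, with a triple bond between C9 and C6 and one trifluoromethyl group on each of those carbons. This alkyne reads the same from either end, so either of its carbons can take either end of the chain; the labels simply give the name C9 to the carbon that meets C7.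

Now read across to the right. Two bonds form: C7-C9 and O2-C6. Both ends of the chain have each taken a carbon of the alkyne, so the chain and the alkyne close into one ring. Three of the ring atoms come from the sulfur compound and two from the alkyne. Walking round the product ring from O2, one meets S1, C7, C9 and C6, and C6 joins back to O2. C7 now carries four single bonds: to S1, to C9 and to its two cyclopropyl groups. The plus and minus charges are gone from the drawing. O2-S1 is a single bond as drawn on both sides of the arrow. C9 and C6 are joined by a double bond, and each keeps its trifluoromethyl group. Both cyclopropyl rings come through unopened as drawn. For a synthetic chemist this is a ring-making step: two molecules in, one ring out, and no atom is lost.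

Energies are electronic, at B3LYP-D3(BJ)/def2-SVP; the barrier is counted from the complex of the two partners; each number in a solvent rests on single points at the gas-phase geometries and is set against the gas phase; 0.5 kcal/mol or less counts as about the same. For this step the calculation gives a barrier of 15.0 kcal/mol in the gas phase. The conductor-like model lowers the barrier by 1.2 kcal/mol in acetonitrile and lowers it by 0.7 kcal/mol in toluene. SMD lowers the barrier by 1.9 kcal/mol in acetonitrile and lowers it by 1.0 kcal/mol in toluene. Between the conductor-like model and SMD the barrier differs most for acetonitrile: by 0.7 kcal/mol, SMD's being the lower. The charges are IAO charges. The labelled atoms are S1 and O2 and the carbon C7 of the sulfur compound, with C9 and C6 of the alkyne; at them C7-C9 and O2-C6 form, C7-S1 drops to a single bond and C9-C6 drops to a double bond. Signs aside, the labelled atoms bear 0.29 e less charge at the transition state than at the reactant end of the path. In every 100 steps computed alike whose labelled atoms bear over 0.10 e less charge, signs aside, at the transition state, acetonitrile in the conductor-like model lowers the barrier in 31, raises it in 33 and leaves it about the same in 36: this step belongs to the 31 with the lower barrier; in SMD acetonitrile lowers this step's barrier.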